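Question: in `COC(OC)/[CH:3]=[CH:5]/[CH2:1][N:8]=[N+:6]=[N-:2]>>COC(OC)[C@H:3]([CH:5]=[CH2:1])[N:2]=[N+:6]=[N-:8]`, which bonds are new on the product side, which are gone, and what sits at the reacting atoms? The reactant `COC(/[CH:3]=[CH:5]/[CH2:1][N:8]=[N+:6]=[N-:2])OC` has a chain of three carbons: C1 is a methylene carbon carrying the azide group through N8, C5 bears one hydrogen and is joined to C3 by the double bond, and C3 bears one hydrogen and a carbon that holds two methoxy groups and a hydrogen. The product is `[CH2:1]=[CH:5][C@H:3]([N:2]=[N+:6]=[N-:8])C(OC)OC`, an isomer of the reactant with its azide group on C3 and a vinyl group, made up of C5 and C1, on that same carbon. As drawn, from left to right, this step is a [3,3]-sigmatropic shift of an allylic azide (Winstein rearrangement). On the product side N2-C3 is the new bond, and N8-C1 is gone. C5-C3 drops to a single bond, and C1-C5 rises to a double bond. In the reactant N8 is the azide nitrogen bonded to carbon and N2 is the outer atom with the formal negative charge; in the product N2 is the nitrogen bonded to carbon and N8 is the outer atom with that charge. C1 is a methylene end in the product, and C3 is a stereocentre as drawn, carrying hydrogen, N2, C5 and the carbon with the two methoxy groups. Only the level of the energy changes: the geometries are those of B3LYP-D3(BJ)/def2-SVP; reaction energies are differences between the reactant and the product, each at its lowest located minimum; electronic energies in the gas phase are used throughout. This step's reaction energy is 1.1 kcal/mol at B3LYP-D3(BJ)/def2-SVP and 1.5 kcal/mol at ωB97M-V/def2-TZVP: the reaction energy shifts by +0.4 kcal/mol. In this class, with 108 steps counted, the shift has its median at -1.6 kcal/mol; -2.5 kcal/mol to -0.5 kcal/mol holds eight of ten; this step is among those counted and lies over that span. With a further step of this class in hand, take 1.6 kcal/mol off its reaction energy at B3LYP-D3(BJ)/def2-SVP to estimate the one at ωB97M-V/def2-TZVP; the margin is 1.1 kcal/mol (how far the span above reaches from its median); such a margin covers the move from one level to the other and says nothing of the error left at the second. Worked on this step, 1.1 kcal/mol less 1.6 kcal/mol makes -0.5 kcal/mol; the calculation at ωB97M-V/def2-TZVP has 1.5 kcal/mol; the difference, 2.0 kcal/mol, is outside the margin.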